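Start with the groups at the reacting atoms, as drawn: `[CH2:4]=[S+:9][O-:2].Fc1c(F)c(F)c([C:7]#[CH:1])c(F)c1F>>Fc1c(F)c(F)c([C:7]2=[CH:1][O:2][S:9][CH2:4]2)c(F)c1F`. As drawn, from left to right, this step is a 1,3-dipolar cycloaddition of a sulfine (a thiocarbonyl oxide) to an alkyne.

On the alkyne side, `[CH:1]#[C:7]c1c(F)c(F)c(F)c(F)c1F`, C7 carries a pentafluorophenyl ring, a benzene ring with fluorine on all five remaining positions. C1, at the other end of the triple bond, carries one hydrogen, which makes this a terminal alkyne with the aryl group on its inner carbon. On the other side, `[CH2:4]=[S+:9][O-:2]`, C4 is a plain methylene end with two hydrogens and S9 as its one heavy neighbour. S9 stands in the middle of the three-atom unit with a formal plus charge, and O2 at the other end carries a formal minus charge.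

The product, `Fc1c(F)c(F)c([C:7]2=[CH:1][O:2][S:9][CH2:4]2)c(F)c1F`, is one neutral molecule built around a five-membered ring that runs C7, C1, O2, S9, C4 and back to C7. Two bonds are new. C4-C7 forms between the methylene carbon and the alkyne carbon that bears the aryl group, and O2-C1 forms between the oxygen and the alkyne carbon that bears the hydrogen. C4-S9 drops to a single bond. C7-C1, a triple bond on the left, is a double bond on the right, and it is the one double bond in the new ring. The aryl group now sits on a ring carbon of that double bond. The formal charges on S9 and O2 are gone, and the sulfur in the product has two single bonds, one to O2 and one to C4.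

Electronic energies in the gas phase are used throughout; only the level of the energy changes: the geometries are those of B3LYP-D3(BJ)/def2-SVP; reaction energies are differences between the separate, relaxed molecules of the two sides. From B3LYP/def2-SVP to B3LYP-D3(BJ)/def2-SVP this step's reaction energy goes from -60.6 kcal/mol to -66.9 kcal/mol: the reaction energy shifts by -6.3 kcal/mol. For this class (679 counted steps), the median shift is -8.7 kcal/mol and eight of ten fall between -10.6 kcal/mol and -6.5 kcal/mol; among those counted, this step lies over that span. With a further step of this class in hand, take 8.7 kcal/mol off its reaction energy at B3LYP/def2-SVP to estimate the one at B3LYP-D3(BJ)/def2-SVP, give or take 2.2 kcal/mol, as far as that span reaches from the median; it is the shift's spread that the margin measures: how near either level comes to the true value is another matter. Applied to this step, the rule turns -60.6 kcal/mol into -69.3 kcal/mol (less 8.7 kcal/mol), where B3LYP-D3(BJ)/def2-SVP gives -66.9 kcal/mol, a gap of 2.4 kcal/mol, outside the margin. The def2-SVP basis is too small for the bonds of oxidised sulfur. This step's reaction energy is better taken from ωB97M-V/def2-TZVP, which on the same geometries gives -52.4 kcal/mol.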